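Take the step as drawn: `C[CH2:2][CH2:5][OH:3].N/[N:4]=[CH:9]\N>>[O:3]=[CH2:5].C[CH2:2][CH:9](N)[NH:4]N`. On the left, C5 carries the hydroxyl group, O3 with H3 on it, and next to C5 stands C2, which bears a methyl group. In the partner, C9 and N4 share a double bond, and each of the two bears an amino group. Comparing the sides, C2-C9 and H3-N4 form, while C5-C2 and O3-H3 break; C5-O3 rises to a double bond and C9-N4 drops to a single bond. At the saddle point the reacting atoms form a ring of six atoms. That saddle point and the minima on both sides were optimised at B3LYP-D3(BJ)/def2-SVP, and every other level here is a single point on those geometries.

What has to be known? Which way does the barrier go from level to level, and by how much? How high is it at each one? The level is B3LYP-D3(BJ)/def2-SVP in the gas phase and the energies are given in electronic energy, unless something else is named; a barrier is counted from the separated molecules.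

Start with the differences, and with the level that keeps the basis set of the geometry's own level. In electronic energy in the gas phase, the change from B3LYP-D3(BJ)/def2-SVP to B3LYP/def2-SVP//B3LYP-D3(BJ)/def2-SVP raises the barrier, counted from the separated molecules, by 7.3 kcal/mol. A sceptic then asks what a different functional and a different basis set do. In electronic energy in the gas phase, the change from B3LYP-D3(BJ)/def2-SVP to M06-2X/def2-TZVP//B3LYP-D3(BJ)/def2-SVP raises the barrier, counted from the separated molecules, by 11.6 kcal/mol. One level remains. In electronic energy in the gas phase, the change from B3LYP-D3(BJ)/def2-SVP to ωB97M-V/def2-TZVP//B3LYP-D3(BJ)/def2-SVP raises the barrier, counted from the separated molecules, by 10.7 kcal/mol.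

A shift is a difference between two levels. A barrier in a paper is always a barrier at some level, so how high is this one at each of the four, in the same order? The reference figure is a 56.3 kcal/mol barrier in electronic energy above the separated molecules at B3LYP-D3(BJ)/def2-SVP in the gas phase. Beside it stands a 63.6 kcal/mol barrier in electronic energy above the separated molecules at B3LYP/def2-SVP//B3LYP-D3(BJ)/def2-SVP in the gas phase. Then comes a 67.9 kcal/mol barrier in electronic energy above the separated molecules at M06-2X/def2-TZVP//B3LYP-D3(BJ)/def2-SVP in the gas phase. The remaining single point yields a 67.1 kcal/mol barrier in electronic energy above the separated molecules at ωB97M-V/def2-TZVP//B3LYP-D3(BJ)/def2-SVP in the gas phase.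

What lies between the two sides of the step, at the same four levels? The geometry's own level yields a 12.2 kcal/mol reaction energy in electronic energy between the separate, relaxed molecules of the two sides at B3LYP-D3(BJ)/def2-SVP in the gas phase. Beside it stands a 13.6 kcal/mol reaction energy in electronic energy between the separate, relaxed molecules of the two sides at B3LYP/def2-SVP//B3LYP-D3(BJ)/def2-SVP in the gas phase. Then comes a 13.4 kcal/mol reaction energy in electronic energy between the separate, relaxed molecules of the two sides at M06-2X/def2-TZVP//B3LYP-D3(BJ)/def2-SVP in the gas phase. The remaining single point gives an 11.7 kcal/mol reaction energy in electronic energy between the separate, relaxed molecules of the two sides at ωB97M-V/def2-TZVP//B3LYP-D3(BJ)/def2-SVP in the gas phase.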